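`[CoH:5]<-1(<-[C-]#[O+])(<-[P:4](C)(C)c2ccccc2)(<-[CH2:2]=[CH:1]1C[C@]1([C@H](NCc2ccccc2)COC1=O)CC=C)<-[C-]#[O+]`

Next to Co5 we find the hydride H5 and the alkene C1-C2, held side-on, and out along that alkene a methylene link leads to a lactone ring bearing an allyl group and a benzylamino group; here is the step on the board: `[CoH:5]<-1(<-[C-]#[O+])(<-[P:4](C)(C)c2ccccc2)(<-[CH2:2]=[CH:1]1C[C@]1([C@H](NCc2ccccc2)COC1=O)CC=C)<-[C-]#[O+]>>[Co:5](<-[C-]#[O+])(<-[P:4](C)(c1ccccc1)C)(<-[C-]#[O+])[C@H:1]([CH3:2])C[C@]1(CC=C)C(OC[C@H]1NCc1ccccc1)=O`. The ligands of Co5 at the start include dimethylphenylphosphine and two carbon monoxide ligands. The step is an insertion of an alkene into a cobalt-hydrogen bond that gives the branched alkyl. In the end form we read C1 carrying Co5, the new methyl group of C2 and the chain to the lactone, while the phosphine and both carbonyls stay on the metal. C2-H5 forms while Co5-H5 and Co5-C2 turn into an agostic contact.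

The drawing leaves us questions. How does the alkene stand against the bond it attacks? Where does P4 go as the hydrogen travels? How far has H5 left Co5 by the saddle point, and how much of C2-H5 exists there? What holds H5 once the methyl group is drawn? And what does the whole step cost?

OrbMol v2 (a neural network potential) gave both geometries and energies; OrbMol v2 was fitted to ωB97M-V/def2-TZVPD, and a small network taught at this level on like steps corrected geometries and energies alike. The complex was computed as a singlet throughout, and one arrangement of the ligands was computed. The alkene starts turned across the bond from Co5 to H5 and has not fully lined up at the saddle point. At the start P4 stands opposite H5 on Co5, and at the end it stands beside H5.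

Now we turn to the lengths around the metal. At the start Co5-H5 is 1.46 Å, at the transition state 1.50 Å, at the end 1.75 Å. At the saddle point Co5-C2 is 2.10 Å; it is 2.06 Å at the start and 2.20 Å at the end. On the forming side, C2-H5 moves from 1.62 Å at the saddle point to 1.16 Å at the end. C1-C2 passes from 1.40 Å at the start to 1.41 Å at the transition state and to 1.50 Å at the end. For the carbon that keeps the metal, at the saddle point Co5-C1 is 2.06 Å, at the end 1.96 Å. We sketch the angles next. At the saddle point the angle C1-Co5-H5 comes to 86°, and at the saddle point the angle Co5-H5-C2 comes to 85°. At the saddle point Co5-P4 measures 2.18 Å; it is 2.22 Å at the start and 2.19 Å at the end. At the end H5 and C2 are held by Co5 in an agostic contact, which the drawing omits.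

We come to the energies. Gas-phase electronic energy is meant, counted from the starting form. The profile opens with a climb of 9.3 kcal/mol to the saddle point. The path began from a single initial conformer. The end minus the start comes to 0.5 kcal/mol, and the two count as level.

Some cautions stay on the board. The electronic energies contain no zero-point energy, and a hydrogen moves in this step. No other reactive group of the molecule was tried. The earlier and later steps of the cycle were not calculated. The drawing fixed which carbon ends on cobalt, and the calculation did not choose it.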